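`Cl[C:4](=[CH2:1])[CH2:5][CH2:9][C:8](c1ccccc1)=[CH2:6]`

Notes to self, starting from the drawing: chlorine sits on C4 and a phenyl group sits on C8. C4 is double-bonded to C1 and single-bonded to C5. C8 is double-bonded to C6 and single-bonded to C9. C5 and C9 are joined to each other. Written out, the step is `Cl[C:4](=[CH2:1])[CH2:5][CH2:9][C:8](c1ccccc1)=[CH2:6]>>Cl[C:4]([CH2:1][CH2:6][C:8](c1ccccc1)=[CH2:9])=[CH2:5]`.

The step drawn here, read from left to right, is a Cope rearrangement. The molecules on the two sides of this step are the same, though atoms have changed places: the step is degenerate.

Reading the drawing, C1-C6 forms and C5-C9 breaks. C4-C5 rises to a double bond and C9-C8 rises to a double bond. C1-C4 drops to a single bond and C8-C6 drops to a single bond. The reacting atoms make a ring of six atoms at the transition state, and at that saddle point they lie roughly as in the boat form of cyclohexane.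

The forecaster reasoned that the phenyl group and the chlorine would stabilise radical-like character on C8 and C4. It expected both groups to lower the barrier below that of the unsubstituted parent, with the phenyl group as the main help. The forecaster argued that the boat should lie above the chair. It reasoned that the parent boat barrier minus this stabilisation would give its figure. The forecaster reasoned that reactant and product being one molecule would put the transition state midway. It expected the two bonds to change in step, in a single stage with one central transition state.

Now along the path. Here the level is B3LYP-D3(BJ)/def2-SVP in the gas phase, energies are told in electronic energy and a barrier is measured from the minimum at the reactant end of the path, save where something else is named. For the bonds, the bond orders are of Wiberg's kind, in the IAO basis. Watch C1-C6 and C5-C9 here: once 4% of the stretch of the path in which the bonds change lies behind, the electronic energy at B3LYP-D3(BJ)/def2-SVP in the gas phase has come to 18.1 kcal/mol above the minimum at the reactant end of the path; C1-C6 measures 2.58 Å (bond order 0.05), C5-C9 measures 1.64 Å (0.92).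

Where does the transition state lie? 50% of the stretch of the path in which the bonds change lies before the transition state. The saddle point carries a barrier of 44.9 kcal/mol in electronic energy above the minimum at the reactant end of the path at ωB97M-V/def2-TZVP//B3LYP-D3(BJ)/def2-SVP in the gas phase. On the path's own energies it carries a barrier of 38.6 kcal/mol in electronic energy above the minimum at the reactant end of the path at B3LYP-D3(BJ)/def2-SVP in the gas phase. The blind forecast of 36.0 kcal/mol for the barrier in electronic energy above the minimum at the reactant end of the path at B3LYP-D3(BJ)/def2-SVP in the gas phase turned out 2.6 kcal/mol too low. On the position of the saddle point, the blind forecast that the transition state would be central holds: at the transition state the two forming and breaking bonds stand, on average, at 50% of their change in bond order; under 40% counts as early and over 60% as late, so it is central; the per cent of the stretch measures something else, the place on the way.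

Do C1-C6 and C5-C9 change together or one after the other? C1-C6 reaches half of its change at 52% of the stretch of the path in which the bonds change, and C5-C9 reaches half of its change at 48% of that stretch. The blind forecast that the two bonds would change together along the path is left without a verdict here. For the profile as a whole, the forecast that the path would run in one stage holds: the path runs in one stage.

Then look at C1-C6 and C5-C9 again: once 76% of the stretch of the path in which the bonds change lies behind, the electronic energy at B3LYP-D3(BJ)/def2-SVP in the gas phase has come to 29.0 kcal/mol above the minimum at the reactant end of the path; C1-C6 measures 1.84 Å (bond order 0.80), C5-C9 measures 2.36 Å (0.16). From the point at 76% of that stretch the energy has 28.0 kcal/mol yet to fall to the minimum at the product end of the path. The calculation gives a reaction energy that comes to 1.0 kcal/mol in electronic energy between the minima at the two ends of the path at B3LYP-D3(BJ)/def2-SVP in the gas phase.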